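`C/[N:8]=[N+:5](\C)[N-:7]C(=O)C(F)(F)F.C[C:6](CC#N)=[CH2:9]`

Which bonds among N8, N5, N7, C6 and C9 have to be made and broken in `C/[N:8]=[N+:5](\C)[N-:7]C(=O)C(F)(F)F.C[C:6](CC#N)=[CH2:9]>>C[N:8]1[N:5](C)[N:7](C(=O)C(F)(F)F)[C@:6](C)(CC#N)[CH2:9]1`?

As drawn, from left to right, this step is a 1,3-dipolar cycloaddition of an azimine to an alkene.

Two bonds form, N8-C9 and N7-C6. None has to break outright. N8-N5 drops to a single bond, and C9-C6 drops to a single bond.

Now let us look at who carries what. The azimine is a chain of three nitrogens, N8, N5 and N7. N8 carries a methyl group and is double-bonded to N5. N5 is the middle atom: it carries a second methyl group and the formal positive charge, and a single bond joins it to N7. N7 carries the formal negative charge and a trifluoroacetyl group, attached through its carbonyl carbon.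

The alkene has its double bond between C9 and C6. C9 is a terminal methylene. C6 carries a methyl group and a cyanomethyl group, in which a methylene links C6 to the nitrile.

In the product, N8, N5, N7, C6 and C9 make up a five-membered ring, and the formal charges are gone. N8 is bonded to C9, and N7 is bonded to C6. C6 now has four different groups on it, namely N7, C9, the methyl group and the cyanomethyl group, and the product is drawn with one configuration at that centre.

As its zero a barrier has the separated molecules; the barriers told here are electronic energies, all at B3LYP-D3(BJ)/def2-SVP; the structures are the gas-phase ones throughout, and a solvent model is laid on them in single-point calculations.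

This step's barrier stands at 6.8 kcal/mol in the gas phase and at 9.6 kcal/mol in a conductor-like polarizable continuum model of toluene; that makes a shift of +2.8 kcal/mol.

With 203 steps of this class counted, the median of the shifts is +2.3 kcal/mol, and +1.0 kcal/mol to +3.5 kcal/mol is the span of eight in ten; this step, itself counted, lies within that span.

Where a further step of this class comes in, add 2.3 kcal/mol to the value in the gas phase, and the result estimates that step's barrier in the conductor-like model of toluene; that estimate has a margin of 1.3 kcal/mol (so far does the span reach from its median); the margin speaks of the shift alone and leaves open whether the continuum model is right; at 1.3 kcal/mol the margin is over half of the median's 2.3 kcal/mol: the rule says which way the barrier shifts rather than how far.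

With this step's own numbers the rule reads 6.8 kcal/mol plus 2.3 kcal/mol, or 9.1 kcal/mol; in the conductor-like model of toluene the calculation finds 9.6 kcal/mol, a distance of 0.5 kcal/mol, inside the margin; with nothing added the gap would be 2.8 kcal/mol. This step's numbers are for its endo transition state. On the same geometries the more reliable ωB97M-V/def2-TZVP gives this step a gas-phase barrier of 15.9 kcal/mol.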